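Take only what the drawings show. In `CC(=O)/[CH:2]=[N+:4](/C)[O-:8]` C2 carries an acetyl group and one hydrogen and is double-bonded to N4; N4 bears a methyl group and O8, and the formal charges stand on those two atoms, plus on N4 and minus on O8. In `CO[C:3](C)=[CH2:1]` C3 carries a methoxy group and a methyl group, and its double bond runs to C1, a methylene end. What can be said from that alone? A ring of five atoms has to close, and the two molecules can be paired in two ways.

On the endo substituted carbon at carbon path, `CC(=O)/[CH:2]=[N+:4](/C)[O-:8].CO[C:3](C)=[CH2:1]>>CO[C@:3]1(C)[C@H:2](C(C)=O)[N:4](C)[O:8][CH2:1]1`, C2-C3 forms and O8-C1 forms. On the endo substituted carbon at oxygen path, `CC(=O)/[CH:2]=[N+:4](/C)[O-:8].CO[C:3](C)=[CH2:1]>>CO[C@:3]1(C)[O:8][N:4](C)[C@H:2](C(C)=O)[CH2:1]1`, C2-C1 forms and O8-C3 forms. Either way C2-N4 drops to a single bond and C1-C3 drops to a single bond. Each pairing also has an exo form, with methyl as the reference group on the alkene: the exo substituted carbon at carbon path ends in `CO[C@@]1(C)CON(C)[C@@H]1C(C)=O`, and the exo substituted carbon at oxygen path ends in `CO[C@]1(C)C[C@@H](C(C)=O)N(C)O1`. That leaves four paths and several open questions. How far have the forming bonds come at each transition state? How high is each barrier? Does the pairing count for anything, and does the name endo or exo?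

Any claim on progress needs a measure. The bond orders are of Wiberg's kind, in the IAO basis, at B3LYP-D3(BJ)/def2-SVP.

What does the endo substituted carbon at carbon path look like at its saddle point? There C2-C3 has covered 38% of the way to its product bond order at the transition state of the endo substituted carbon at carbon path, and O8-C1 has covered 46% of the way to its product bond order. That structure has a synchronicity of 0.90 at the transition state of the endo substituted carbon at carbon path. Its exo partner has to be checked separately: here C2-C3 has covered 38% of the way to its product bond order at the transition state of the exo substituted carbon at carbon path, and O8-C1 has covered 48% of the way to its product bond order. The calculation assigns it a synchronicity of 0.88 at the transition state of the exo substituted carbon at carbon path.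

Now the other pairing. On the endo form, C2-C1 has covered 40% of the way to its product bond order at the transition state of the endo substituted carbon at oxygen path, and O8-C3 has covered 29% of the way to its product bond order. The optimised structure has a synchronicity of 0.83 at the transition state of the endo substituted carbon at oxygen path. On the exo form, C2-C1 has covered 42% of the way to its product bond order at the transition state of the exo substituted carbon at oxygen path, and O8-C3 has covered 31% of the way to its product bond order. This saddle point comes with a synchronicity of 0.85 at the transition state of the exo substituted carbon at oxygen path.

None of this is an energy yet, and energies need a convention. Here the level is ωB97M-V/def2-TZVP//B3LYP-D3(BJ)/def2-SVP in the gas phase, energies are told in electronic energy and a barrier is measured from the separated molecules, save where something else is named. The four transition states now stand side by side, in rising order of the barrier in electronic energy above the separated molecules at ωB97M-V/def2-TZVP//B3LYP-D3(BJ)/def2-SVP in the gas phase: the exo substituted carbon at oxygen path, 13.7 kcal/mol, and the endo substituted carbon at oxygen path, 14.5 kcal/mol, about the same; the exo substituted carbon at carbon path, 21.2 kcal/mol; the endo substituted carbon at carbon path, 24.1 kcal/mol.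

Can the two oxygen-bound exo and endo forms be told apart? The barrier in electronic energy above the separated molecules at ωB97M-V/def2-TZVP//B3LYP-D3(BJ)/def2-SVP in the gas phase of the exo substituted carbon at oxygen path and that of the endo substituted carbon at oxygen path lie 0.8 kcal/mol apart, which counts as about the same, and the exo substituted carbon at oxygen path and the endo substituted carbon at oxygen path lie too close to name a winner. What of the two exo forms across the fork? The barrier in electronic energy above the separated molecules at ωB97M-V/def2-TZVP//B3LYP-D3(BJ)/def2-SVP in the gas phase of the exo substituted carbon at carbon path lies 7.5 kcal/mol above that of the exo substituted carbon at oxygen path. The whole series spans a range of 10.4 kcal/mol between the lowest and the highest value of the barrier in electronic energy above the separated molecules at ωB97M-V/def2-TZVP//B3LYP-D3(BJ)/def2-SVP in the gas phase in the series.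

Where does each transition state stand along its own path? The transition state of the exo substituted carbon at oxygen path is early, and the transition state of the endo substituted carbon at oxygen path is early. For the other pairing, the transition state of the exo substituted carbon at carbon path is central, and the transition state of the endo substituted carbon at carbon path is central.

A sceptic asks next about the products of each path. In the calculation they come, in rising order of the reaction energy in electronic energy between the separate, relaxed molecules of the two sides at ωB97M-V/def2-TZVP//B3LYP-D3(BJ)/def2-SVP in the gas phase: the exo substituted carbon at oxygen path, -37.3 kcal/mol, and the endo substituted carbon at oxygen path, -36.4 kcal/mol, about the same; the exo substituted carbon at carbon path, -25.7 kcal/mol, and the endo substituted carbon at carbon path, -25.6 kcal/mol, about the same.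

Does the reaction energy go along with the barrier here?

Among the four paths, in every pair that differs in both, the lower barrier in electronic energy above the separated molecules at ωB97M-V/def2-TZVP//B3LYP-D3(BJ)/def2-SVP in the gas phase goes with the lower reaction energy between the separate, relaxed molecules of the two sides; in one further pair the barrier differs though the reaction energy does not.

The forming bonds come next. The two forming bonds have made 36% of their change in bond order on average at the transition state of the exo substituted carbon at oxygen path, and the two forming bonds have made 35% of their change in bond order on average at the transition state of the endo substituted carbon at oxygen path. Likewise, the two forming bonds have made 43% of their change in bond order on average at the transition state of the exo substituted carbon at carbon path, and the two forming bonds have made 42% of their change in bond order on average at the transition state of the endo substituted carbon at carbon path.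

Does that mean share go along with the barrier?

Among the four paths, in every pair that differs in both, the lower barrier in electronic energy above the separated molecules at ωB97M-V/def2-TZVP//B3LYP-D3(BJ)/def2-SVP in the gas phase goes with the smaller mean share of their change in bond order that the two forming bonds have made at the transition state; in one further pair the barrier differs though that share does not.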